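Here is the reaction as drawn, and your task is to read what sits on and next to the reacting atoms: `O=c1o[cH:6][cH:2][cH:8][cH:4]1.CCOC(=O)/[CH:1]=[CH:9]/C>>CCOC(=O)[C@@H:1]1[C@H:4]2C(=O)O[C@H:6]([CH:2]=[CH:8]2)[C@H:9]1C`. The step drawn here, read from left to right, is a Diels-Alder reaction of a 2-pyrone with an alkene.

What is the pyrone here? It is a six-membered ring of five carbons and one oxygen, and one of those carbons is a carbonyl carbon. Its four reacting carbons are C6, C2, C8 and C4, in that order round the ring, drawn with the double bonds C2-C6 and C4-C8 joined by the single bond C8-C2. C6 stands next to the ring oxygen, C4 stands next to the ring carbonyl carbon, and each bears one hydrogen. And the alkene? It is ethyl crotonate, with the double bond C1-C9 drawn trans. C1 bears the ethyl ester group, C9 bears a methyl group, and each has one hydrogen.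

Which new bonds does the drawing demand? C4-C1 forms, and C6-C9 forms. What becomes of the double bonds? C1-C9 drops to a single bond, C2-C6 and C4-C8 each drop to a single bond, and C8-C2 rises to a double bond. The product is bicyclic: a new six-membered carbocycle contains C1, C4, C8, C2, C6 and C9, and the carbonyl carbon and oxygen of the old ring span it as a bridge between C4 and C6, the two bridgehead carbons.

Measured from the separated molecules, the two barriers share one level, B3LYP-D3(BJ)/def2-SVP in the gas phase, which also gave geometries and harmonic frequencies; in this class two molecules meet at the saddle point. Zero-point energy is what a molecule's vibrations keep at absolute zero; a barrier takes in its change from starting point to saddle point. This step's barrier goes from 13.9 kcal/mol in electronic energy to 15.5 kcal/mol with zero-point energy: by +1.6 kcal/mol. Over 180 counted steps of the class: a median correction of +1.5 kcal/mol, +1.3 kcal/mol to +1.7 kcal/mol for four in five; this step's correction lies inside that range. An estimate for a further step of the class: its electronic barrier and 1.5 kcal/mol on top, give or take 0.2 kcal/mol; at least four counted steps in five bear that out. This step's own sum, 15.4 kcal/mol, misses the computed 15.5 kcal/mol by 0.1 kcal/mol: inside the margin.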